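Look at the reaction as drawn, and keep your eye on the groups around the reacting atoms: `Fc1ccc([N:4]=[N+:5]=[N-:3])cc1.C[C:6]#[C:8]C(F)F>>C[c:6]1[n:3][n:5][n:4](-c2ccc(F)cc2)[c:8]1C(F)F`. In the azide `[N-:3]=[N+:5]=[N:4]c1ccc(F)cc1` the fluorinated aryl ring sits on N4, and N3 is the terminal nitrogen. In the alkyne `C[C:6]#[C:8]C(F)F` a methyl group sits on C6 and a difluoromethyl group sits on C8. Two bonds form, N4-C8 and N3-C6, and a ring closes.

Now change one thing. The second reaction, `Fc1ccc([N:4]=[N+:5]=[N-:3])cc1.COC(=O)C[C:8]#[C:6]C>>COC(=O)C[c:8]1[n:4](-c2ccc(F)cc2)[n:5][n:3][c:6]1C`, keeps the azide and the methyl group on C6, and its alkyne `C[C:6]#[C:8]CC(=O)OC` carries a (methoxycarbonyl)methyl group on C8. Where does the change sit? Directly on a carbon that takes on a new bond. In the new group a methylene stands between C8 and the ester group, while in the old one the two fluorines sit on the carbon bound to C8.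

What should that change do? Here you can follow a forecaster who worked from the structures alone. The forecaster reasoned that the two fluorines would pull electron density from the triple bond. It argued that this pull would polarize the triple bond in the sense this ring closure needs, which is probably mistaken, as the pull should make C6 the more electrophilic carbon while the azide's nucleophilic end, N4, bonds to C8. The forecaster thought the methylene would insulate the ester from C8. It judged the difluoromethyl group to be the more compact of the two. The forecaster expected the difluoromethyl member to have the lower barrier, and it guessed a figure for the gap.

Here the level is ωB97M-V/def2-TZVP//B3LYP-D3(BJ)/def2-SVP in the gas phase, energies are told in electronic energy and a barrier is measured from the complex of the two partners, save where something else is named. On the order of the two members, the blind forecast that the difluoromethyl member would have the lower barrier holds: the barrier in electronic energy above the complex of the two partners at ωB97M-V/def2-TZVP//B3LYP-D3(BJ)/def2-SVP in the gas phase for the difluoromethyl member, 24.4 kcal/mol, is lower than that for the (methoxycarbonyl)methyl member, 26.6 kcal/mol. The blind forecast of 2.0 kcal/mol for the gap by which the difluoromethyl member would lie below the other, both barriers taken in electronic energy above the complex of the two partners at ωB97M-V/def2-TZVP//B3LYP-D3(BJ)/def2-SVP in the gas phase, came out 0.2 kcal/mol too small, which counts as a hit. Going from the (methoxycarbonyl)methyl group on C8 to the difluoromethyl group, the barrier in electronic energy above the complex of the two partners at ωB97M-V/def2-TZVP//B3LYP-D3(BJ)/def2-SVP in the gas phase of the difluoromethyl member lies 2.2 kcal/mol below that of the (methoxycarbonyl)methyl member.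

Now turn to the two transition states. Bond orders are Wiberg bond orders in the IAO basis and charges are IAO charges, at B3LYP-D3(BJ)/def2-SVP. Your question goes to N4-C8, the bond at the carbon that carries the change, and then to N3-C6. How far has each come? The two members are about the same in the share of its change in bond order that N4-C8 has made, the share of its change in bond order that N3-C6 has made, the charge on N4 and the charge on N3, all at the transition state. And within each member? At the transition state of the difluoromethyl member, N3-C6 and N4-C8 are about equally far along. At the transition state of the (methoxycarbonyl)methyl member, N3-C6 and N4-C8 are about equally far along. Where on the path do they stand? The transition state is early in both members.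

What differs, then? Look at the two carbons of the triple bond, starting with the one that carries the change. The charge on C8 at the transition state of the difluoromethyl member, -0.09 e, is more negative than that at the transition state of the (methoxycarbonyl)methyl member, -0.02 e. At the carbon with the methyl group, the charge on C6 at the transition state of the (methoxycarbonyl)methyl member, -0.03 e, is more negative than that at the transition state of the difluoromethyl member, 0.01 e.

Where does the step end? The reaction energy in electronic energy between the minima at the two ends of the path at ωB97M-V/def2-TZVP//B3LYP-D3(BJ)/def2-SVP in the gas phase for the (methoxycarbonyl)methyl member, -63.7 kcal/mol, and that for the difluoromethyl member, -64.6 kcal/mol, are about the same.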